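`F[C:1](=[CH2:8])[CH:7]=[O:5].CC(C)(C)O/[CH:3]=[CH:6]\C`

In the first reactant the fluorine sits on C1, which also carries the methylene end C8 and the aldehyde carbon C7 with its oxygen O5. In the second reactant a tertiary butoxy group sits on C3 and a methyl group on C6. As drawn, the reaction is `F[C:1](=[CH2:8])[CH:7]=[O:5].CC(C)(C)O/[CH:3]=[CH:6]\C>>CC(C)(C)O[C@@H:3]1[O:5][CH:7]=[C:1](F)[CH2:8][C@@H:6]1C`. As drawn, from left to right, this step is a hetero-Diels-Alder reaction of a heterodiene with an alkene. C8-C6 and O5-C3 are the two bonds that form. The product carries a six-membered ring. C7-O5, C8-C1 and C6-C3 each drop to a single bond, and C1-C7 rises to a double bond.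

The forecaster reasoned that the tertiary butoxy group should make the alkene a strong electron donor and that the fluorine should lower the acceptor orbital of the heterodiene. The forecaster thought that the weak overlap to the oxygen terminus and the load of the tertiary alkoxy and methyl groups would keep the barrier above that of a typical normal-demand carbocyclic case. The forecaster argued that exchanging two pi bonds for two sigma bonds should make the step clearly exothermic, and that the carbon-oxygen sigma bond gained would not be especially strong.

How high is the barrier? For the numbers that follow, the level is ωB97M-V/def2-TZVP//B3LYP-D3(BJ)/def2-SVP in the gas phase, the energies are given in electronic energy and a barrier is counted from the separated molecules, unless something else is named. The calculation gives a 19.1 kcal/mol barrier in electronic energy above the separated molecules at ωB97M-V/def2-TZVP//B3LYP-D3(BJ)/def2-SVP in the gas phase. The blind forecast of 14.0 kcal/mol for the barrier in electronic energy above the separated molecules at ωB97M-V/def2-TZVP//B3LYP-D3(BJ)/def2-SVP in the gas phase proved 5.1 kcal/mol too low.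

That bare value is the start of a sequence of energy kinds, and its first member is a 21.2 kcal/mol barrier in electronic energy with zero-point energy above the separated molecules at ωB97M-V/def2-TZVP//B3LYP-D3(BJ)/def2-SVP in the gas phase. Next comes a 20.4 kcal/mol barrier in enthalpy above the separated molecules at ωB97M-V/def2-TZVP//B3LYP-D3(BJ)/def2-SVP in the gas phase. The free energy of activation is the difference in free energy between the saddle point and the separated molecules at a stated temperature and standard state. The sequence continues with a 35.4 kcal/mol barrier in free energy (harmonic, 1 atm) above the separated molecules at ωB97M-V/def2-TZVP//B3LYP-D3(BJ)/def2-SVP in the gas phase. With the treatment of the low modes and the standard state both changed, it closes on a 33.6 kcal/mol barrier in free energy (low modes after Grimme, 1 M) above the separated molecules at ωB97M-V/def2-TZVP//B3LYP-D3(BJ)/def2-SVP in the gas phase.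

The barrier can also be followed across methods. Level after level on the same structures (the saddle point and the minima on both sides, from B3LYP-D3(BJ)/def2-SVP), the barrier in electronic energy above the separated molecules in the gas phase reads 10.1 kcal/mol at B3LYP-D3(BJ)/def2-SVP, 10.0 kcal/mol at B3LYP-D3(BJ)/6-31G(d), 16.3 kcal/mol at M06-2X/6-311+G(d,p), 15.1 kcal/mol at M06-2X/6-31G(d) and 19.1 kcal/mol at ωB97M-V/def2-TZVP. For one pairing, with B3LYP-D3(BJ)/def2-SVP as the reference, M06-2X/6-311+G(d,p)//B3LYP-D3(BJ)/def2-SVP gives a barrier, counted from the separated molecules, that is 6.2 kcal/mol higher, in electronic energy in the gas phase.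

Solvent shifts come last. In the first solvent, at B3LYP-D3(BJ)/def2-SVP, in electronic energy, a conductor-like polarizable continuum model of acetonitrile in place of the gas phase moves the barrier, counted from the separated molecules, by 0.9 kcal/mol: the two values count as about the same. In the second solvent, at B3LYP-D3(BJ)/def2-SVP, in electronic energy, a conductor-like polarizable continuum model of toluene in place of the gas phase moves the barrier, counted from the separated molecules, by 0.6 kcal/mol: the two values count as about the same.

What remains is where the step leads. The path delivers a -30.5 kcal/mol reaction energy in electronic energy between the minima at the two ends of the path at ωB97M-V/def2-TZVP//B3LYP-D3(BJ)/def2-SVP in the gas phase. The blind forecast of -22.0 kcal/mol for the reaction energy in electronic energy between the separate, relaxed molecules of the two sides at ωB97M-V/def2-TZVP//B3LYP-D3(BJ)/def2-SVP in the gas phase proved 13.6 kcal/mol too high.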